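Question: for the step `[H]/N=[CH:5]/[C:1](=C)/[N:6]=[N:4]/N>>[H]/N=[CH:5]/[N:6]([N:4]=[NH2+])[C-:1]=C`, how high is the barrier, how long are the two changing bonds at the saddle point, and where on the path does the saddle point lie?

The forecaster could see the two drawn structures, the list of bonds that change, and the method and medium to be used. It could see no energy, no length and no bond order from the calculation.

The structures themselves say this. In the reactant `[H]/N=[CH:5]/[C:1](=C)/[N:6]=[N:4]/N` the imine carbon C5 is bonded to C1, a carbon that also carries a terminal methylene group through a double bond. C1 is bonded as well to N6, the first nitrogen of a chain of three nitrogens. In the product `[H]/N=[CH:5]/[N:6]([C-:1]=C)[N:4]=[NH2+]` the imine carbon sits on N6. C5-N6 forms and C1-C5 breaks, so the imine group moves from one atom to its neighbour. As drawn, C1 ends with a formal negative charge and the terminal nitrogen of the chain with a formal positive charge.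

The forecaster reasoned from that separation of charge. It thought that a negative charge on an alkene carbon would find no support from the neighbouring groups. The step should therefore cost energy overall, in the forecaster's view. The forecaster inferred that the transition state would lie toward the product side, and it pictured C5 bridging C1 and N6 while lying closer to nitrogen than to carbon. The forecaster argued that a carbon group moving from carbon to nitrogen would have to hold both ends with one orbital lobe. It mistakenly thought that the imine double bond could offer no help in this, though a migrating imine group can also use its π* orbital to bridge, and it thought that the lone pair on N6 should assist only somewhat. A high barrier was expected on this reasoning, along with a stretched C1-C5 and a C5-N6 that should already be fairly short.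

Now the geometry of the calculation. The bond that is given up starts with C1-C5 at 1.48 Å at the reactant end of the path. The optimised saddle point has C1-C5 at 1.79 Å at the transition state. For this distance, the forecast of 1.95 Å for C1-C5 came out 0.16 Å too long. The new bond is found with C5-N6 at 1.55 Å, against C5-N6 at 1.42 Å at the product end of the path. The blind forecast of 1.85 Å for C5-N6 at the transition state came out 0.30 Å too long. The saddle point carries a single imaginary frequency of 458i cm-1, and within that mode C1-C5 makes up 77% of the stretching of the two forming and breaking bonds in the imaginary mode.

How far have the bonds come? A word on terms: by bond order is meant the Wiberg bond order in the IAO basis, by charge the IAO charge, at B3LYP-D3(BJ)/def2-SVP. The saddle point shows a C5-N6 bond order of 0.72 at the transition state and a C1-C5 bond order of 0.53. Between the nitrogens there is an N6-N4 bond order of 1.44. Counted as progress, C5-N6 has made 68% of its change in bond order, and C1-C5 has made 50% of its change in bond order. Over both bonds, the two forming and breaking bonds have made 59% of their change in bond order on average. As to the place of the saddle point on the path, the blind forecast that the transition state would be late does not hold: the saddle point is central. On the course of the path, the path runs in two stages through a single transition state, with no minimum between them.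

The charges can be followed on the three reacting atoms. C1 starts with 0.10 e on C1 at the reactant end of the path and has -0.01 e on C1 at the transition state. N6 goes from -0.24 e on N6 at the reactant end of the path to 0.01 e on N6 at the transition state. C5 goes from 0.03 e on C5 at the reactant end of the path to 0.09 e on C5 at the transition state.

The energies remain. By convention, energies are given in electronic energy at M06-2X/def2-TZVP//B3LYP-D3(BJ)/def2-SVP in the gas phase, unless something else is named, and a barrier is counted from the minimum at the reactant end of the path. Between its two ends the step has a reaction energy in electronic energy between the minima at the two ends of the path at M06-2X/def2-TZVP//B3LYP-D3(BJ)/def2-SVP in the gas phase that comes to 58.9 kcal/mol. For the climb itself, one method yields an 81.7 kcal/mol barrier in electronic energy above the minimum at the reactant end of the path at B3LYP-D3(BJ)/def2-SVP in the gas phase. A second yields an 87.8 kcal/mol barrier in electronic energy above the minimum at the reactant end of the path at ωB97M-V/def2-TZVP//B3LYP-D3(BJ)/def2-SVP in the gas phase. The value to be judged is an 84.8 kcal/mol barrier in electronic energy above the minimum at the reactant end of the path at M06-2X/def2-TZVP//B3LYP-D3(BJ)/def2-SVP in the gas phase. The blind forecast of 55.0 kcal/mol for the barrier in electronic energy above the minimum at the reactant end of the path at M06-2X/def2-TZVP//B3LYP-D3(BJ)/def2-SVP in the gas phase came out 29.8 kcal/mol too low.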